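`[CH2:4]=[O+:5][O-:2].CC(C)(C)[CH:6]=[CH2:7]`

One group differs between these two reactions: the substituent on C6 of the alkene is tert-butyl in one member and 3-methoxyphenyl in the other. The other reactant stays `[CH2:4]=[O+:5][O-:2]` in both, a three-atom chain of C4, O5 and O2 with a formal plus charge on O5 and a formal minus charge on O2. The two alkenes are `C=CC(C)(C)C` and `C=Cc1cccc(OC)c1`. Drawn with labels, the tert-butyl reaction is `[CH2:4]=[O+:5][O-:2].CC(C)(C)[CH:6]=[CH2:7]>>CC(C)(C)[C@@H:6]1[CH2:4][O:5][O:2][CH2:7]1`, and the 3-methoxyphenyl reaction is `[CH2:4]=[O+:5][O-:2].COc1cccc([CH:6]=[CH2:7])c1>>COc1cccc([C@@H:6]2[CH2:4][O:5][O:2][CH2:7]2)c1`.

Reading the drawings: C4-C6 forms, O2-C7 forms, C4-O5 drops to a single bond, and C6-C7 drops to a single bond. Each product drawn holds a five-membered ring with the two oxygens next to each other. The varied group stands directly on C6, an atom that gains a bond. C7, the methylene end, gains the other new bond and carries no substituent.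

Open questions: what does this swap do to the barrier? Does anything move at the transition state, and at which of the two forming bonds? Where does the step end?

Convention for these notes: the level is ωB97M-V/def2-TZVP//B3LYP-D3(BJ)/def2-SVP in the gas phase and the energies are given in electronic energy, unless something else is named; a barrier is counted from the separated molecules. On the barrier, going from the tert-butyl member to the 3-methoxyphenyl member lowers the barrier in electronic energy above the separated molecules at ωB97M-V/def2-TZVP//B3LYP-D3(BJ)/def2-SVP in the gas phase by 4.2 kcal/mol, from -0.2 kcal/mol to -4.4 kcal/mol.

Now each transition state, bond by bond. The group stands on C6. The next bond to ask about is C4-C6. How long is it in each member? C4-C6 at the transition state of the tert-butyl member, 2.45 Å, is shorter than that bond at the transition state of the 3-methoxyphenyl member, 2.49 Å. Then the bond at the methylene end, O2-C7, with the same question. O2-C7 at the transition state of the 3-methoxyphenyl member, 2.30 Å, is shorter than that bond at the transition state of the tert-butyl member, 2.38 Å.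

Bond orders come in now, and by bond order is meant the Wiberg bond order in the IAO basis, at B3LYP-D3(BJ)/def2-SVP. How far has each forming bond come within its own member? C4-C6 and O2-C7 are about equally far along at the transition state of the tert-butyl member, and at the transition state of the 3-methoxyphenyl member, O2-C7 and C4-C6 are about equally far along. Setting the two members side by side, the two members are about the same in the mean share of their change in bond order that the two forming bonds have made and the synchronicity, all at the transition state. Along the path, the transition state is early in both members.

At the product end, the reaction energy in electronic energy between the separate, relaxed molecules of the two sides at ωB97M-V/def2-TZVP//B3LYP-D3(BJ)/def2-SVP in the gas phase for the tert-butyl member, -70.0 kcal/mol, and that for the 3-methoxyphenyl member, -69.5 kcal/mol, are about the same. One more pair of barriers belongs in these notes: the barrier in electronic energy above the separated molecules at B3LYP-D3(BJ)/def2-SVP in the gas phase for the 3-methoxyphenyl member, -7.3 kcal/mol, is lower than that for the tert-butyl member, -3.7 kcal/mol.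

And the O2-C7 distance at the transition state: does it go along with the barrier here?

In this pair the lower barrier in electronic energy above the separated molecules at ωB97M-V/def2-TZVP//B3LYP-D3(BJ)/def2-SVP in the gas phase goes with the shorter O2-C7 distance at the transition state.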